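The question is which bonds change in `N#CC[CH2:1][C:4]Cl>>N#CC/[CH:1]=[CH:4]\Cl`, and what correction and margin belong to the barrier of this step and of a further reaction of its class. C4 bears one chlorine atom and one bond to C1, and it carries no hydrogen. C1 bears two hydrogens, H1 among them, and its other carbon neighbour is a methylene carbon, which carries the cyano group. One methylene carbon therefore separates the cyano group from C1. Every atom is drawn without a formal charge. The chain is open and holds four carbons, with the nitrogen of the cyano group at one end and chlorine at the other. The step drawn here, read from left to right, is a 1,2-shift of hydrogen in a singlet carbene.

The carbene carbon is C4, with two drawn bonds, one to chlorine and one to C1. The neighbouring carbon, C1, supplies the hydrogen that shifts, and that hydrogen is H1. Of the bonds on these atoms, one forms, one breaks and one changes its order. H1-C1 breaks and H1-C4 forms in the same step, so H1 passes between two adjacent carbons, from C1 to C4. The second hydrogen on C1 stays where it is drawn. Chlorine stays on C4, and the methylene carbon stays on C1 with its cyano group intact. C1-C4, drawn as a single bond in the reactant, rises to a double bond. The product is an open-chain alkene with this new double bond: C1 now bears one hydrogen and the methylene carbon with its cyano group, and C4 bears the former H1 and chlorine.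

Counted from the reactant at its lowest located minimum; in this class one molecule passes through the saddle point; all at B3LYP-D3(BJ)/def2-SVP, geometries and harmonic frequencies too, as an ideal gas at 298.15 K and 1 atm. From electronic to Gibbs free energy a barrier adds three changes: zero-point energy, thermal enthalpy, and entropy times minus the temperature. The barrier goes from 10.5 kcal/mol in electronic energy to 8.9 kcal/mol in free energy: by -1.6 kcal/mol. 117 reactions counted for the class: a median correction of -1.6 kcal/mol, four in five between -2.6 kcal/mol and -0.8 kcal/mol; here it lies inside that range. What to try on a further reaction of the class: take off 1.6 kcal/mol, allow a margin of 1.0 kcal/mol; at least four cases in five stayed inside that. 10.5 kcal/mol less 1.6 kcal/mol leaves 8.9 kcal/mol; computed: 8.9 kcal/mol; the gap, 0.0 kcal/mol, lies inside the margin.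

How often such an estimate holds was counted on some computed cases of the class; for further cases it may hold less often.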